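`CCO[C:4]1=[C:7](OC)[C@H:5]2CC[C@@H:2]1[C:1]2=[O:9]>>CCO[C:4]1=[CH:2]CC[CH:5]=[C:7]1OC.[C-:1]#[O+:9]`

`CC[C:4]1=[C:7](OC)[C@H:5]2CC[C@@H:2]1[C:1]2=[O:9]>>CC[C:4]1=[CH:2]CC[CH:5]=[C:7]1OC.[C-:1]#[O+:9]`

Taken from left to right as drawn, each of the two reactions is a cheletropic loss of carbon monoxide from a cyclic ketone to a diene.

Between the two reactions one group changes: C4 bears an ethoxy group in the ethoxy member and an ethyl group in the ethyl member. In each member the left-hand side is one molecule, a bicyclic ketone: a six-membered carbon ring with the double bond C7-C4, whose atoms C2 and C5 are bridged by the carbonyl carbon C1. The right-hand side is two molecules: a six-membered ring with two carbon-carbon double bonds, and carbon monoxide, made up of C1 and O9. The same bonds differ between the two sides in both members. C5-C1 and C2-C1 break. C5-C7 rises to a double bond, and so does C4-C2. C7-C4 drops to a single bond, which joins the two double bonds of the right-hand side. C1-O9, double on the left-hand side, is triple on the right-hand side. The changed group sits on an atom whose bonds change: on the left-hand side C4 is an end of the C7-C4 double bond and a neighbour of C2, which holds C1; on the right-hand side C4 is an end of the C4-C2 double bond.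

One definition serves both members: right-hand side less left-hand side, taken between the separate, relaxed molecules of the two sides; the four reaction energies are computed at B3LYP-D3(BJ)/def2-SVP for the gas phase; a difference of 1.0 kcal/mol or less is too close to call; above that, the lower reaction energy is the more negative or less positive one; the structures of reactants and products were optimised once, at B3LYP-D3(BJ)/def2-SVP, and their harmonic frequencies come from that level too; free energy is meant at 298.15 K, with each molecule as an ideal gas at 1 atm; two product molecules have more free motion than the one reactant had, and only the free energy counts that gain of entropy.

The ethoxy member's reaction energy in electronic energy amounts to 7.1 kcal/mol, the ethyl member's to 7.8 kcal/mol: a difference of 0.7 kcal/mol, too close to call.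

Taken in free energy, the reaction energy is -6.8 kcal/mol in the ethoxy member's case and -5.7 kcal/mol in the ethyl member's; the difference comes to 1.1 kcal/mol, and the lower value belongs to the ethoxy member.

The ethyl member's reaction energy less the ethoxy member's equals the energy of an exchange on paper, in which the ethyl member's reaction runs forwards and the ethoxy member's backwards.

From electronic energy to free energy, -13.9 kcal/mol is the shift of the ethoxy member's reaction energy and -13.5 kcal/mol that of the ethyl member's; the difference between the two changes by 0.4 kcal/mol, from +0.7 kcal/mol to +1.1 kcal/mol.

From 264 reactions of this class 320 pairs were formed and counted: by size, reaction energies shift by 14.8 kcal/mol in the median and differences change by 0.3 kcal/mol; eight in ten differences change by no more than 0.7 kcal/mol; a lower member is named in electronic energy in 192 pairs; in free energy that member stays lower in 163, gives way in none, and the call is too close in 29; this pair is one of the pairs counted for the class.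

In the case of one more pair from this class, the difference in electronic energy is kept as the estimate in free energy, with 0.7 kcal/mol either way covering eight cases out of ten; in 163 of the 192 ranked pairs the lower member stays the same; one reaction energy alone shifts by 14.8 kcal/mol in the median, at least double the 0.3 kcal/mol of a difference; what is measured is the change of the kind of energy, not the error of the harmonic treatment.

The rule, applied to this pair, misses by 0.4 kcal/mol, within the 0.7 kcal/mol allowed; no ranking can be given in electronic energy; in free energy the ethoxy member is the lower.

How often such an estimate holds was counted on some computed cases of the class; for further cases it may hold less often.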